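Look at the groups that sit on and next to the reacting atoms of this single molecule, reactant on the left and product on the right: `C[C@H:6]([C:3]#N)/[C:1](O)=[NH+:2]\[CH2-:5]>>C/[CH:6]=[C:1](\O)[NH:2][CH2:5][C:3]#N`. A carbon-carbon bond forms, a carbon-carbon bond breaks, a carbon-carbon single bond becomes a double bond and a carbon-nitrogen double bond becomes a single bond: this step and the other members of its class, steps that start from one molecule, taken from a public data set and computed anew, share this pattern of bonds. In the steps of one class the same bonds change and the same ones share an atom; the members have at most 9 non-hydrogen atoms.

What do you see at C6? It bears a methyl group, one hydrogen and the cyano group, whose carbon is C3, and it is a stereocentre as drawn. Its neighbour C1 carries a hydroxyl group and a double bond to N2. And N2? That nitrogen bears one hydrogen and a formal positive charge, and its other neighbour is C5, a methylene end with a formal negative charge. How far apart are the two carbons that matter here? Along the chain of the reactant, three atoms stand between C5 and C3: N2, C1 and C6. Which bonds change? C6-C3 breaks and C5-C3 forms, and C1-C6 rises to a double bond. What is new in the product? The formal charges are gone: N2 is a neutral nitrogen with single bonds only, C5 is a neutral methylene carrying the cyano group, and C6 has lost its stereocentre and stands in the new double bond to C1.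

Measured from the minimum at the reactant end of the path, the two barriers share one level, B3LYP-D3(BJ)/def2-SVP in the gas phase, which also gave geometries and harmonic frequencies; in this class one molecule passes through the saddle point. No vibration is ever at rest; what all of them keep at absolute zero is the zero-point energy, and its change enters the barrier. The electronic barrier of this step, 14.7 kcal/mol, becomes 14.2 kcal/mol with zero-point energy: the correction amounts to -0.5 kcal/mol. 35 steps counted for the class: a median correction of -2.0 kcal/mol, four in five between -2.3 kcal/mol and -0.6 kcal/mol; this step's correction lies over that range. For a further step of the class: its electronic barrier less 2.0 kcal/mol, margin 1.4 kcal/mol: enough in at least four of five counted steps. Here: 12.7 kcal/mol with the median correction, 14.2 kcal/mol by the calculation: 1.5 kcal/mol apart, outside the margin.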